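In the reaction `C[C:6](=O)[C:3](N)(N)C[C:4](N)=[O:5]>>C[C:6](=O)[O:5][C@:4]1(N)C[C:3]1(N)N`, C3 carries two amino groups, an acetyl group whose carbonyl carbon is C6, and a methylene group; that methylene group leads on to C4, the carbonyl carbon of a primary amide, which bears an amino group and the carbonyl oxygen O5. A class here gathers steps in which the same bonds change; in this step a carbon-carbon bond forms, a carbon-oxygen bond forms, a carbon-carbon bond breaks and a carbon-oxygen double bond becomes a single bond; its fellow members are steps that start from one molecule, from two public data sets, recomputed here. Of a structure only the changing bonds, and which of them have an atom in common, decide on membership; 10 non-hydrogen atoms is the largest member's size.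

The reactant `C[C:6](=O)[C:3](N)(N)C[C:4](N)=[O:5]` is an open chain and carries no formal charge. It holds a ketone at C6, with a methyl group as the other carbon substituent, and an amide at C4. C3 bears no hydrogen atom, and its four substituents are all non-hydrogen groups. The methylene carbon is the one atom separating C3 from C4, and C3 stands directly between that methylene carbon and the acetyl group. The bond C3-C6 breaks, and the acetyl group passes from C3 to O5, where the new bond C6-O5 forms. The bond C4-O5 drops to a single bond, and the new bond C3-C4 closes a carbocycle. At the saddle point, the reacting atoms C3, C4, O5 and C6 form a ring of four atoms. The product `C[C:6](=O)[O:5][C@:4]1(N)C[C:3]1(N)N` is a cyclopropane, and its three ring atoms are C3, C4 and the methylene carbon. C3 now bears two amino groups outside the ring, and C4 bears an amino group and an acetoxy group, which is joined through O5. As drawn, C4 is a stereocentre, and the reactant has none.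

On geometries from B3LYP-D3(BJ)/def2-SVP throughout: electronic energies in the gas phase, with barriers from the minimum at the reactant end of the path. From B3LYP/def2-SVP to B3LYP-D3(BJ)/def2-SVP this step's barrier goes from 71.0 kcal/mol to 70.8 kcal/mol: by -0.2 kcal/mol. Among the 119 steps of its class computed alike the median move is -0.1 kcal/mol; between -1.0 kcal/mol and +0.4 kcal/mol lie eight of ten: this step lies inside that span. The class's median move is small, -0.1 kcal/mol, so it is the allowance that counts; what carries over to a next step computed alike is the barrier at B3LYP/def2-SVP plus the class's median, with an allowance of 0.9 kcal/mol, as an estimate of the barrier at B3LYP-D3(BJ)/def2-SVP: in the class itself that held for eight of ten or more of the steps. 0.2 kcal/mol is this step's miss with nothing added, 0.1 kcal/mol its miss with the median added (71.0 kcal/mol gives 70.9 kcal/mol, against 70.8 kcal/mol at B3LYP-D3(BJ)/def2-SVP); the second is within the allowance. This step is one of the 119 steps counted.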